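What does the step `O=[CH:9][CH2:8][N:7]=[CH2:6]>>O=[CH:9][N+:7](=[CH2:6])[CH2-:8]` do to its bonds, and where does its barrier stand among the steps of its kind?

C9-N7 has to be made and C8-C9 has to be broken. This step is classed by the bonds that change in it: a carbon-nitrogen bond forms and a carbon-carbon bond breaks; the other members are steps that start from one molecule, taken from two public data sets and computed anew, that share this pattern. The class takes in which changing bonds share an atom and leaves out all else in a structure; in size the members go up to 10 non-hydrogen atoms.

The reactant is an open chain of five non-hydrogen atoms, with every formal charge zero. At one end lies an imine: the methylene carbon C6 is doubly bonded to the nitrogen N7, which bears no hydrogen. N7 is singly bonded to C8, a second methylene carbon. C8 is singly bonded to C9, the aldehyde carbon, which bears one hydrogen and a double bond to oxygen. In the reactant, C9 and N7 are one atom apart, with C8 between them. Both changing single bonds share C9, and the aldehyde group is the unit that changes partner, passing from carbon to the neighbouring nitrogen. The product is a formyl group on nitrogen: C9 now bears N7 beside its oxygen and hydrogen. N7 has three non-hydrogen neighbours and a formal positive charge, and C8, a methylene end attached to N7 alone, has a formal negative charge.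

Geometries from B3LYP-D3(BJ)/def2-SVP; on them electronic energies in the gas phase, barriers from the minimum at the reactant end of the path. +3.0 kcal/mol: by so much this step's barrier moves from M06-2X/def2-TZVP, 48.8 kcal/mol, to ωB97M-V/def2-TZVP, 51.8 kcal/mol. Eight of ten of the 297 steps of its class computed alike show a move between -1.4 kcal/mol and +2.3 kcal/mol, with a median of -0.6 kcal/mol: this step lies over the upper end of that span. The class moves by -0.6 kcal/mol in the median, by less than its allowance; on a single step the median may help or not; the barrier at ωB97M-V/def2-TZVP of a next step computed alike is estimated by its barrier at M06-2X/def2-TZVP with the class's median added, give or take 2.9 kcal/mol: eight of ten or more of the counted steps lay inside. With nothing added this step's barriers at M06-2X/def2-TZVP and at ωB97M-V/def2-TZVP lie 3.0 kcal/mol apart; once the median is added the distance is 3.6 kcal/mol (the sum: 48.2 kcal/mol): outside the allowance; on this step the median added makes the miss larger, not smaller. This step belongs to the 297 steps counted.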